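The question: what barrier, what lengths of the forming bonds and what kind of transition state belong to the step `Br/[CH:3]=[CH:4]/[CH:7]=[CH2:8].c1coc(C[CH:6]=[O:5])c1>>Br[C@H:3]1[CH:4]=[CH:7][CH2:8][C@H:6](Cc2ccco2)[O:5]1`? The forecaster could see these structures, the bonds that change, the level and the medium; it could see no number from the calculation.

As drawn, from left to right, this step is a hetero-Diels-Alder reaction of a diene with a heterodienophile. Partner A is `[CH2:8]=[CH:7]/[CH:4]=[CH:3]/Br`, which bears C3, C4, C7 and C8, and partner B is `[O:5]=[CH:6]Cc1ccco1`, which bears O5 and C6. Read off the drawing, C8-C6 and C3-O5 are the two bonds that form. The drawn product `Br[C@H:3]1[CH:4]=[CH:7][CH2:8][C@H:6](Cc2ccco2)[O:5]1` holds a six-membered ring with one oxygen in it. C7-C4 rises to a double bond, while C8-C7, C4-C3 and C6-O5 drop to single bonds. The bromine stays on C3, and the methylene group that carries the furan ring stays on C6.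

The forecaster reasoned that no acid or catalyst was present to activate the aldehyde. It expected a weak electronic match, since the diene carried a bromine and no strong donor. It reasoned that the alkyl-type group on C6 would slow the step further. The forecaster concluded that all of this should push the barrier up. The forecaster reasoned that the unsubstituted terminus C8 would be the more nucleophilic end and the carbonyl carbon C6 the electrophilic end. It expected C8-C6 to be the more advanced partial bond, and it expected C3-O5 to be the longer one. The forecaster pictured both bonds short of full formation and the diene close to its original geometry. It concluded that the transition state should sit midway along the path.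

Now the calculation. What follows is electronic energy with zero-point energy at ωB97M-V/def2-TZVP on geometries from B3LYP-D3(BJ)/def2-SVP in the gas phase, with each barrier counted from the separated molecules, wherever nothing else is named. For the climb to the transition state, the calculation gives a barrier of 25.4 kcal/mol at ωB97M-V/def2-TZVP//B3LYP-D3(BJ)/def2-SVP in the gas phase, in electronic energy with zero-point energy, above the separated molecules. The blind forecast of 27.0 kcal/mol for the barrier in electronic energy with zero-point energy above the separated molecules at ωB97M-V/def2-TZVP//B3LYP-D3(BJ)/def2-SVP in the gas phase came out 1.6 kcal/mol too high, which counts as a hit. The step as a whole comes with a -29.8 kcal/mol reaction energy at ωB97M-V/def2-TZVP//B3LYP-D3(BJ)/def2-SVP in the gas phase, in electronic energy with zero-point energy, between the separate, relaxed molecules of the two sides.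

The optimised transition state has a single imaginary frequency of 579i cm-1. Of the stretching of the two forming bonds in the imaginary mode, C8-C6 makes up 74%. Take the carbon-carbon bond next: the structure has a C8-C6 distance of 2.00 Å at the transition state, and then a C8-C6 distance of 1.53 Å at the product end of the path. The blind forecast of 2.05 Å for C8-C6 at the transition state came out 0.05 Å too long, which counts as a hit. For the carbon-oxygen bond the same structure has a C3-O5 distance of 2.08 Å, and then a C3-O5 distance of 1.36 Å at the product end of the path. The blind forecast of 2.25 Å for C3-O5 at the transition state came out 0.17 Å too long.

How far have the bonds come? The charges are IAO charges and the bond orders are of Wiberg's kind, in the IAO basis, at B3LYP-D3(BJ)/def2-SVP. The transition state carries a C8-C6 bond order of 0.50 at the transition state and a C3-O5 bond order of 0.32. Along the carbon chain of partner A the optimised geometry shows a C7-C4 bond order of 1.43, a C8-C7 bond order of 1.39 and a C4-C3 bond order of 1.45. In partner B the carbonyl bond comes to a C6-O5 bond order of 1.43. On charge, partner A has given up 0.22 e of charge at the transition state, and partner B has taken up 0.22 e of charge at the transition state. C8-C6 is further along than C3-O5 at the transition state. In numbers, C8-C6 has made 50% of its change in bond order at the transition state, and C3-O5 has made 30% of its change in bond order. On average the two forming bonds stand at 40% of their change in bond order. There remains the place of the transition state on the path. The blind forecast that the transition state would be central does not hold: the transition state is early.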